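A forecaster saw the structures, the bonds that change, the level, the medium and the question asked; it saw no number of the calculation. The reaction as drawn is `CC(=O)/[CH:2]=[N+:4](\C)[CH2-:7].C[C:8](CC#N)=[CH2:6]>>CC(=O)[C@H:2]1[N:4](C)[CH2:7][C@:8](C)(CC#N)[CH2:6]1`. As drawn, from left to right, this step is a 1,3-dipolar cycloaddition of an azomethine ylide to an alkene. Partner A is `[CH2-:7]/[N+:4](C)=[CH:2]/C(C)=O`, which bears C2, N4 and C7, and partner B is `[CH2:6]=[C:8](C)CC#N`, which bears C6 and C8. In partner A an acetyl group stands on C2 and a methyl group on N4, while C7 is a methylene end that bears the formal negative charge, with the formal positive charge on N4. In partner B a methyl group and a cyanomethyl group share C8, and C6 is a terminal methylene. Two bonds form, C2-C6 and C7-C8. The product `CC(=O)[C@@H]1C[C@@](C)(CC#N)CN1C` holds a five-membered ring with one nitrogen in it.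

From these structures the forecaster reasoned that neither substituent on C8 conjugated with the double bond. It reasoned that the alkene would be essentially unactivated. The forecaster expected the driving force to come from the high-lying orbital of the ylide. That should push the barrier up. The forecaster thought the reactive ylide and a strongly exothermic step would keep the barrier in check. The forecaster argued that C8 would become quaternary. It thought approach at that end would be harder than at the open methylene C6. It expected this to outweigh the pull of C7 as the more nucleophilic end of the ylide. C2-C6 should then be the shorter forming bond and C7-C8 noticeably longer. It reasoned that an exothermic step with an unactivated alkene would put the saddle point midway along the path. The forecaster concluded that the transition state would be central.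

Here the level is ωB97M-V/def2-TZVP//B3LYP-D3(BJ)/def2-SVP in the gas phase, energies are told in enthalpy and a barrier is measured from the complex of the two partners, save where something else is named. The path runs in one stage, through a saddle point with a single imaginary frequency of 365i cm-1. How high is that saddle point? The barrier in enthalpy above the complex of the two partners in the gas phase, always with the saddle point and the minima on both sides as optimised at B3LYP-D3(BJ)/def2-SVP, comes to 8.0 kcal/mol at B3LYP-D3(BJ)/def2-SVP, 9.6 kcal/mol at M06-2X/6-311+G(d,p), 8.1 kcal/mol at M06-2X/6-31G(d), 9.3 kcal/mol at ωB97X-D/def2-SVP and 10.1 kcal/mol at ωB97M-V/def2-TZVP. The blind forecast of 17.0 kcal/mol for the barrier in enthalpy above the complex of the two partners at ωB97M-V/def2-TZVP//B3LYP-D3(BJ)/def2-SVP in the gas phase was 6.9 kcal/mol too high. The whole step closes with a reaction energy that comes to -48.2 kcal/mol in enthalpy between the minima at the two ends of the path at ωB97M-V/def2-TZVP//B3LYP-D3(BJ)/def2-SVP in the gas phase.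

Reaching the saddle-point shape has a price on each side: the electronic distortion energy of partner A at B3LYP-D3(BJ)/def2-SVP in the gas phase, 10.0 kcal/mol, and that of partner B, 9.7 kcal/mol, are about the same. Against that price stands an electronic interaction energy of -19.0 kcal/mol between the two distorted partners at the transition state at B3LYP-D3(BJ)/def2-SVP in the gas phase. In the frontier orbitals of the two partners, the gap from the HOMO of partner B to the LUMO of partner A at B3LYP-D3(BJ)/def2-SVP, 5.9 eV, is larger than the gap from the HOMO of partner A to the LUMO of partner B at B3LYP-D3(BJ)/def2-SVP, 5.1 eV.

The geometry comes next. The optimised structure has a C2-C6 distance of 2.39 Å at the transition state. The forecast of 2.20 Å for C2-C6 was 0.19 Å too short. The second forming bond shows a C7-C8 distance of 2.32 Å. The forecast of 2.45 Å for C7-C8 was 0.13 Å too long, which counts as a hit. Side by side, C7-C8 at the transition state, 2.32 Å, is shorter than C2-C6, 2.39 Å. The forecast that C2-C6 would be the shorter forming bond does not hold. Their final values are a C2-C6 distance of 1.54 Å at the product end of the path and a C7-C8 distance of 1.57 Å.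

Charges and bond orders take up the same saddle point. By bond order is meant the Wiberg bond order in the IAO basis, by charge the IAO charge, at B3LYP-D3(BJ)/def2-SVP. Partner A has given up 0.12 e of charge at the transition state, and partner B has taken up 0.12 e of charge at the transition state. Within the partners, the calculation has a C6-C8 bond order of 1.56 at the transition state and a C7-N4 bond order of 1.36. For the new bonds, the bond order of C2-C6 at the transition state, 0.28, and that of C7-C8, 0.31, are about the same. C2-C6 has covered 29% of the way to its product bond order at the transition state, and C7-C8 has covered 33% of the way to its product bond order. On average the two forming bonds stand at 31% of their change in bond order. At the transition state, C7-C8 and C2-C6 are about equally far along, with a synchronicity of 0.94 at the transition state. The blind forecast that the transition state would be central does not hold: the saddle point is early.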